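`COC(=O)c1cccc[c:3]1[O:6][C:8](C)=[S:9]>>COC(=O)c1cccc[c:3]1[S:9][C:8](C)=[O:6]`

`C[C:8](=[S:9])[O:6][c:3]1ccccc1Oc1ccccc1>>C[C:8]([S:9][c:3]1ccccc1Oc1ccccc1)=[O:6]`

Read from left to right, both reactions drawn here are of one class: each is a 1,3 shift of an aryl group from oxygen to sulfur in O-aryl thiono compounds.

Same in both: a benzene ring carbon, C3, bears O6, and O6 bears C8, which carries a methyl group and a double bond to S9. So each reactant is a thiono ester of acetic acid on a phenol oxygen. The bond changes are shared as well: C3-S9 forms and C3-O6 breaks, while C8-S9 drops to a single bond and O6-C8 rises to a double bond. C8 stays bonded to both O6 and S9 in the drawing.

One group differs. It sits on the ring carbon directly bonded to C3, so next to an atom that gains one bond and loses another, and on no reacting atom itself. In the methoxycarbonyl member that ring carbon bears a carbonyl carbon, which carries a doubly bound oxygen and a methoxy group: a methyl ester. In the phenoxy member it bears an ether oxygen, which carries a second benzene ring. Neither group has a bond that forms or breaks.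

Each product is a thiol ester of acetic acid, with S9 on C3, and with C8 double-bonded to O6 and carrying the methyl group. The methoxycarbonyl member gives a methyl benzoate with the acetylthio group next to the ester; the phenoxy member gives a diaryl ether with the acetylthio group next to the ether oxygen.

Every barrier below is computed at B3LYP-D3(BJ)/def2-SVP in the gas phase; the two barriers have the same kind of zero: the reactant at its lowest located minimum; which barrier is the lower is said only for gaps over 1.0 kcal/mol; the geometries come from B3LYP-D3(BJ)/def2-SVP for both kinds of energy, the harmonic frequencies from the same level; a free energy here means 298.15 K and an ideal gas at 1 atm for every molecule.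

The methoxycarbonyl member's barrier stands at 39.2 kcal/mol and the phenoxy member's at 41.9 kcal/mol in electronic energy: the methoxycarbonyl member has the lower barrier, by 2.7 kcal/mol.

In free energy one finds a barrier of 38.4 kcal/mol for the methoxycarbonyl member and of 40.4 kcal/mol for the phenoxy member: the two lie 2.0 kcal/mol apart, and the methoxycarbonyl member has the lower barrier.

With the change of the kind of energy the methoxycarbonyl member's barrier moves by -0.8 kcal/mol and the phenoxy member's by -1.5 kcal/mol; taken as the phenoxy member's barrier less the methoxycarbonyl member's, the gap is +2.7 kcal/mol in electronic energy and +2.0 kcal/mol in free energy, a move of 0.7 kcal/mol.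

Over 43 counted pairs, made of 48 reactions of this class, the same change of the kind of energy moves a barrier by 1.2 kcal/mol in the median and a pair's gap by 0.3 kcal/mol, sizes without sign; eight of ten gaps move by 0.5 kcal/mol or less; where the gap is called in electronic energy, in 13 pairs, the order holds in free energy in 12, turns in none and is too close to call in 1; this pair is among those counted.

With a further pair of the class in view, the gap in electronic energy carries over to free energy as it is, within 0.5 kcal/mol in eight cases of ten; against a gap's 0.3 kcal/mol, a barrier's own median move is 1.2 kcal/mol: twice as much or more; these numbers leave aside how near the harmonic treatment comes to the truth.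

For this pair the gap's move is 0.7 kcal/mol: beyond the 0.5 kcal/mol that covers eight cases of ten; the pair's order holds: the methoxycarbonyl member has the lower barrier in electronic energy and in free energy.

How often such an estimate holds was counted on some computed cases of the class; for further cases it may hold less often.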